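`F[C:5][F:7].COC(=O)C[C:3]#[C:2]c1ccccc1`

C5-C3 and C5-C2 are the two bonds to make in `F[C:5][F:7].COC(=O)C[C:3]#[C:2]c1ccccc1>>COC(=O)C[C:3]1=[C:2](c2ccccc2)[C@:5]1(F)[F:7]`, and no bond has to be broken. The step drawn here, read from left to right, is an addition of a singlet carbene to an alkyne (a cyclopropene forms). On the left stand two molecules. The first, `F[C:5][F:7]`, is difluorocarbene: C5 carries two fluorine atoms, one of them F7, and nothing else. The second, `COC(=O)C[C:3]#[C:2]c1ccccc1`, is a methyl ester with an alkyne in its chain. The alkyne carbons are C3 and C2, joined by a triple bond. C2 carries a phenyl ring directly. C3 carries a methylene group, and that methylene links it to the carbonyl carbon of the ester. That carbon holds a carbonyl oxygen and a methoxy oxygen. Neither alkyne carbon bears a hydrogen. On the right stands one molecule, `COC(=O)C[C:3]1=[C:2](c2ccccc2)[C:5]1(F)[F:7]`, a cyclopropene. Its three-membered ring is made of C3, C2 and C5. C3-C2 is a double bond in that ring, where the left side has a triple bond. C5 has four bonds on this side: the new ones to C3 and C2, and those to its two fluorine atoms. It holds no hydrogen, and the two fluorine atoms are the ring's only substituents at that carbon. C3 and C2 each gain one partner, C5, while C5 gains two. The product holds every atom of the two molecules on the left, and nothing is split off. Electronic energies in the gas phase are used throughout; the two levels differ in how the energy is computed, not in the structures: the geometries are those of B3LYP-D3(BJ)/def2-SVP; by reaction energy is meant the difference between the separate, relaxed molecules of the two sides. From B3LYP-D3(BJ)/def2-SVP to B3LYP-D3(BJ)/def2-TZVP this step's reaction energy goes from -60.3 kcal/mol to -52.5 kcal/mol: a shift of +7.8 kcal/mol. Within the class, over 239 counted steps, shifts run from +6.8 kcal/mol to +9.2 kcal/mol in eight cases of ten, with a median of +8.1 kcal/mol; this step, one of those counted, lies inside that span. Given a further step of the class, the reaction energy at B3LYP-D3(BJ)/def2-TZVP is estimated as the one at B3LYP-D3(BJ)/def2-SVP plus 8.1 kcal/mol, with a margin of 1.3 kcal/mol, as far as that span reaches from the median; that margin is on the change of level alone. For this step the rule yields -60.3 kcal/mol plus 8.1 kcal/mol, that is -52.2 kcal/mol; at B3LYP-D3(BJ)/def2-TZVP the calculation gives -52.5 kcal/mol; the difference, 0.3 kcal/mol, is inside the margin.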